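The step as drawn is `C[C:7]1=[C:5](N)[NH:9][CH2:6][CH2:3]O1>>C[C@:7]1(/[C:5](N)=[NH+:9]\[CH2-:6])O[CH2:3]1`. What changes in this step is this: a carbon-carbon bond forms, a carbon-carbon bond breaks, a carbon-nitrogen single bond becomes a double bond and a carbon-carbon double bond becomes a single bond; the class of this step holds steps that start from one molecule, taken from a public data set and computed anew, that share one pattern of such changes with it. Of a structure only the changing bonds, and which of them have an atom in common, decide on membership; 9 non-hydrogen atoms is the largest member's size.

C7 bears a methyl group and the ring oxygen, and it is drawn double-bonded to C5. C5 bears an amino group and the ring nitrogen N9, which carries one hydrogen. Next along the ring come two methylene carbons: C6 on N9 and C3 on the oxygen. The reactant is a neutral six-membered ring holding one oxygen and one nitrogen. In the step, C3-C6 breaks, which opens that ring between the two methylene carbons. C3-C7 forms, joining the methylene carbon on oxygen to the methyl-bearing carbon, and C5-C7 drops to a single bond. New in the product is a three-membered ring of two carbons and one oxygen, an epoxide. Within it, C7 is now a stereocentre, drawn with one configuration, with the methyl group and C5 as its two substituents outside the ring, and C3 is a ring methylene. C5 bears the amino group and a drawn double bond to N9, which has a formal positive charge and its hydrogen. C6 is now a methylene end on N9 with a formal negative charge.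

Electronic energies in the gas phase, barriers from the minimum at the reactant end of the path; both levels on geometries from B3LYP-D3(BJ)/def2-SVP. Between M06-2X/def2-TZVP and ωB97M-V/def2-TZVP this step's barrier moves by +1.4 kcal/mol: from 88.7 kcal/mol to 90.1 kcal/mol. Over 38 steps of the class, computed alike, that change has a median of +0.4 kcal/mol; its middle eight tenths run from -1.2 kcal/mol to +1.5 kcal/mol: this step lies inside that span. The class's median move is small, +0.4 kcal/mol, so it is the allowance that counts; what carries over to a next step computed alike is the barrier at M06-2X/def2-TZVP plus the class's median, with an allowance of 1.6 kcal/mol, as an estimate of the barrier at ωB97M-V/def2-TZVP: it held in eight of ten or more of these steps. For this step the sum of 88.7 kcal/mol and the median is 89.1 kcal/mol; the barrier at ωB97M-V/def2-TZVP is 90.1 kcal/mol, 1.0 kcal/mol away, within the allowance; without the median the distance is 1.4 kcal/mol. This step is one of the 38 steps counted.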